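In `COC(=O)C[C@:7]12[N:3]=[N:1][C@H:2]([N:9]=[N:11]1)[C:10](C)=[CH:8]2>>COC(=O)C[c:7]1[n:3][n:1][cH:2][c:10](C)[cH:8]1.[N:9]#[N:11]`, the reacting atom C7 carries a methylene group bearing a methyl ester, and the reacting atom C2 carries a hydrogen. C8, bonded to C7, carries a hydrogen, and C10, bonded to C2, carries a methyl group. As drawn, from left to right, this step is a retro-Diels-Alder loss of dinitrogen from the bicyclic adduct of an azine and an alkyne. The reactant `COC(=O)C[C@:7]12[CH:8]=[C:10](C)[C@H:2]([N:1]=[N:3]1)[N:9]=[N:11]2` is a bicyclic molecule with C7 and C2 as its bridgeheads. Three two-atom bridges span them: N1-N3, N11-N9 and C8-C10, each drawn as a double bond. Two bonds break, C7-N11 and N9-C2. The product side has no bond between atoms that were unbonded in the reactant. N9 and N11 leave as dinitrogen, `[N:9]#[N:11]`, and N11-N9 rises to a triple bond. The other product, `COC(=O)C[c:7]1[cH:8][c:10](C)[cH:2][n:1][n:3]1`, is a six-membered pyridazine ring. In this ring, C7-N3, C7-C8, C2-N1 and C2-C10, drawn single in the reactant, gain double-bond character, while N1-N3 and C8-C10 are no longer localised double bonds. C7 now has three neighbours: N3, C8 and the methylene carbon. C2 has N1, C10 and its hydrogen. The energies are electronic, in the gas phase; the two levels differ in how the energy is computed, not in the structures: the geometries are those of B3LYP-D3(BJ)/def2-SVP; each reaction energy is taken between the separate, relaxed molecules of the two sides. The reaction energy of this step is -59.5 kcal/mol at B3LYP-D3(BJ)/def2-SVP, -64.0 kcal/mol at B3LYP-D3(BJ)/def2-TZVP: the reaction energy shifts by -4.5 kcal/mol. Among the 54 steps counted for this class, shifts run from -4.8 kcal/mol to -4.0 kcal/mol in eight cases of ten, with a median of -4.2 kcal/mol; this step, one of those counted, lies inside that span. As to a further step of the class, the class's rule gives that step's reaction energy at B3LYP-D3(BJ)/def2-TZVP as the one at B3LYP-D3(BJ)/def2-SVP less 4.2 kcal/mol, allowing 0.6 kcal/mol, as far as that span reaches from the median; it is the shift's spread that the margin measures: how near either level comes to the true value is another matter. On this step: -59.5 kcal/mol less 4.2 kcal/mol gives -63.7 kcal/mol; the calculation at B3LYP-D3(BJ)/def2-TZVP has -64.0 kcal/mol, 0.3 kcal/mol away, inside the margin; the rule aside, 4.5 kcal/mol separates the value at B3LYP-D3(BJ)/def2-SVP from the value at B3LYP-D3(BJ)/def2-TZVP.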